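What the forecaster had in this case was the drawing: the structures, the bonds that change, and the question to answer. No barrier, length or charge from the calculation was open to it. The step as drawn is `CC(=O)N(C)[C:6]1=[C:3](C)[CH2:5][S@:7](=O)[O:9][CH2:4]1>>CC(=O)N(C)[C:6]([C:3](C)=[CH2:5])=[CH2:4].O=[S:7]=[O:9]`. The step drawn here, read from left to right, is a retro-hetero-Diels-Alder loss of sulfur dioxide from a sultine to a diene.

The drawing can be read directly. The reactant has a six-membered ring made up of C6, C3, C5, S7, O9 and C4, and the bond from C4 back to C6 closes it. C6 and C3 share the ring's double bond. C6 carries the acetamido nitrogen, which also bears a methyl group, and C3 carries a methyl group of its own. S7 bears a further oxygen outside the ring. Two bonds break, C5-S7 and C4-O9. In the drawn products C5-C3, C6-C4 and O9-S7 are double bonds, C3-C6 is a single bond, and S7 and its two oxygens leave as sulfur dioxide. C4 and C5 end up as the methylene ends of the diene.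

The forecaster reasoned that the lone pair on the nitrogen would push electron density into the double bond between C6 and C3. It reasoned that positive character developing at C4 would be relayed through C6 to that nitrogen as the carbon-oxygen bond stretched, but it was mistaken about the relay: C6 is the middle carbon of the allyl unit, so such a charge would spread to C3 and not to the nitrogen. The forecaster expected the oxygen end of the leaving fragment to carry the developing negative charge. The forecaster concluded that the carbon-oxygen cleavage should run well ahead of the carbon-sulfur cleavage. The methyl group on C3 was thought to add a little donation toward the diene and to ease the loss of the carbon-sulfur bond slightly. The forecaster judged that both effects would lower the barrier relative to an unsubstituted sultine. It guessed one value for that barrier and one for each of the two breaking bonds at the transition state. The forecaster pictured the carbon-oxygen bond as already stretched there and the carbon-sulfur bond as lagging. The forecaster argued that the gain of an extra fragment and a conjugated diene would drive the reaction. It concluded that the transition state would be central.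

The energies come next. For these, here the level is ωB97M-V/def2-TZVP//B3LYP-D3(BJ)/def2-SVP in the gas phase, energies are told in enthalpy and a barrier is measured from the reactant at its lowest located minimum, save where something else is named. The loss of sulfur dioxide from the ring faces a 22.5 kcal/mol barrier in enthalpy above the reactant at its lowest located minimum at ωB97M-V/def2-TZVP//B3LYP-D3(BJ)/def2-SVP in the gas phase. The blind forecast of 24.0 kcal/mol for the barrier in enthalpy above the reactant at its lowest located minimum at ωB97M-V/def2-TZVP//B3LYP-D3(BJ)/def2-SVP in the gas phase proved 1.5 kcal/mol too high, which counts as a hit. Between the two sides of the step the calculation places an 8.3 kcal/mol reaction energy in enthalpy between the separate, relaxed molecules of the two sides at ωB97M-V/def2-TZVP//B3LYP-D3(BJ)/def2-SVP in the gas phase.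

The geometry of the two breaking bonds is the next question. The optimised structures have C5-S7 measuring 1.88 Å at the reactant end of the path and then C5-S7 measuring 2.21 Å at the transition state. The forecast of 2.45 Å for C5-S7 proved 0.24 Å too long. The other ring bond appears as C4-O9 measuring 1.45 Å at the reactant end of the path and then C4-O9 measuring 2.00 Å at the transition state. The forecast of 2.20 Å for C4-O9 proved 0.20 Å too long.

Electronic structure gives a second view of the same point on the path, and by bond order is meant the Wiberg bond order in the IAO basis, by charge the IAO charge, at B3LYP-D3(BJ)/def2-SVP. The sulfur atom of the ring shows S7 with a charge of 1.25 e at the reactant end of the path and then S7 with a charge of 1.28 e at the transition state. Its oxygen neighbour in the ring shows O9 with a charge of -0.57 e at the reactant end of the path and then O9 with a charge of -0.69 e at the transition state. One carbon end shows C5 with a charge of -0.40 e at the reactant end of the path and then C5 with a charge of -0.35 e at the transition state. The other shows C4 with a charge of -0.07 e at the reactant end of the path and then C4 with a charge of -0.14 e at the transition state. By this measure, the forecaster's guess that positive character would develop at C4 does not hold.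

For the bonds themselves, the two that break show a bond order of 0.45 for C5-S7 and a bond order of 0.38 for C4-O9. The carbon framework of the diene has a bond order of 1.33 for C5-C3, a bond order of 1.41 for C6-C4 and a bond order of 1.36 for C3-C6. The link inside the leaving fragment has a bond order of 1.11 for O9-S7.

How far have the bonds come? Along the path the bonds change in one stage. C5-S7 has covered 48% of the way to its product bond order at the transition state, and C4-O9 has covered 60% of the way to its product bond order. The two breaking bonds have made 54% of their change in bond order on average. As for the place of the saddle point on the path, the blind forecast that the transition state would be central holds: the transition state is central.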